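`CO[C:9](=[CH2:3])[CH2:2][O:4][C:6](SC)=[S:7]`

A: A methoxy group sits on C9, which is bonded to both methylene carbons, C2 and C3. C2 carries O4, O4 is bonded to C6, and C6 holds S7 and a methylthio group. The step as drawn is `CO[C:9](=[CH2:3])[CH2:2][O:4][C:6](SC)=[S:7]>>CO[C:9]([CH2:3][S:7][C:6](SC)=[O:4])=[CH2:2]`.

B: Which bonds does the drawing change?

A: S7-C3 forms and O4-C2 breaks. C6-O4 rises to a double bond, and S7-C6 drops to a single bond. C2-C9 rises to a double bond, and C9-C3 drops to a single bond. The methoxy group stays on C9 and the methylthio group stays on C6.

A: As drawn, from left to right, this step is a concerted [3,3] rearrangement of an O-allylic thiono compound to the S-allylic thiolo compound.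

B: Where was the saddle point found?

A: The saddle point and the minima on both sides were optimised at B3LYP-D3(BJ)/def2-SVP in gas phase. At the saddle point the reacting atoms form a ring of six atoms, and its shape is a boat: they lie roughly as in the boat form of cyclohexane.

B: How high is the barrier at that level? And how far does the number differ at other levels on those structures?

A: Two further levels come as single points on those structures: B3LYP/6-31G(d) and M06-2X/6-31G(d). Energies are given in electronic energy at B3LYP-D3(BJ)/def2-SVP in the gas phase, unless something else is named, and a barrier is counted from the reactant at its lowest located minimum.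

B: What does the first of them do to the barrier?

A: Set against B3LYP-D3(BJ)/def2-SVP, B3LYP/6-31G(d)//B3LYP-D3(BJ)/def2-SVP raises the barrier, counted from the reactant at its lowest located minimum, by 3.2 kcal/mol, both in electronic energy in the gas phase.

B: And the second?

A: Set against B3LYP-D3(BJ)/def2-SVP, M06-2X/6-31G(d)//B3LYP-D3(BJ)/def2-SVP raises the barrier, counted from the reactant at its lowest located minimum, by 7.5 kcal/mol, both in electronic energy in the gas phase.

B: Now the barriers themselves, in that order, beginning with the level of the structures.

A: Keeping the structures of the saddle point and of the minima on both sides as B3LYP-D3(BJ)/def2-SVP gave them, the barrier in electronic energy above the reactant at its lowest located minimum in the gas phase is 26.3 kcal/mol at B3LYP-D3(BJ)/def2-SVP, 29.5 kcal/mol at B3LYP/6-31G(d) and 33.8 kcal/mol at M06-2X/6-31G(d).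

B: And the energy of the step from one side to the other?

A: The step comes out with a -14.6 kcal/mol reaction energy in electronic energy between the separate, relaxed molecules of the two sides at B3LYP-D3(BJ)/def2-SVP in the gas phase. Beside it stands a -14.3 kcal/mol reaction energy in electronic energy between the separate, relaxed molecules of the two sides at B3LYP/6-31G(d)//B3LYP-D3(BJ)/def2-SVP in the gas phase. The calculation also has a -12.9 kcal/mol reaction energy in electronic energy between the separate, relaxed molecules of the two sides at M06-2X/6-31G(d)//B3LYP-D3(BJ)/def2-SVP in the gas phase.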